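Let us put the reaction on the board: `CC(=O)[C:5]#[N+:3][O-:1].C/[N:8]=[CH:9]/CC(F)(F)F>>CC(=O)[C:5]1=[N:3][O:1][C@@H:9](CC(F)(F)F)[N:8]1C`. An acetyl group sits on C5, and C5 is triply bonded to N3. N3 carries a formal positive charge and is bonded to O1, which carries a formal negative charge. On the other partner a methyl group sits on N8, and C9, doubly bonded to N8, bears a methylene end with a trifluoromethyl group on it. The step drawn here, read from left to right, is a 1,3-dipolar cycloaddition of a nitrile oxide to an imine. We draw two new bonds, C5-N8 and O1-C9, and the product has a five-membered ring. The N8-C9 bond drops to a single bond, and C5-N3 is drawn double on the right-hand side.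

So far we have read the drawing alone. Between the two sides lies one saddle point, and we want to know which number to write beside it. How high is the barrier? Counted from where? And how does the number move when we change the method and keep the structures?

We fix a convention before we write anything down: barriers are counted from the separated molecules; unless something else is named they are given in electronic energy, in the gas phase, at ωB97M-V/def2-TZVP//B3LYP-D3(BJ)/def2-SVP. For this saddle point the calculation gives a barrier of 9.3 kcal/mol in electronic energy above the separated molecules at ωB97M-V/def2-TZVP//B3LYP-D3(BJ)/def2-SVP in the gas phase.

Now we move the zero. The two partners also form a complex at the reactant end of the path, and that minimum is a starting point of its own. From there we read a barrier of 16.3 kcal/mol in electronic energy above the complex of the two partners at ωB97M-V/def2-TZVP//B3LYP-D3(BJ)/def2-SVP in the gas phase. How far apart do the two zeros lie with the method that produced the geometries? Counted from the complex of the two partners the barrier in electronic energy at B3LYP-D3(BJ)/def2-SVP in the gas phase is 9.9 kcal/mol higher than counted from the separated molecules. Keep basis-set superposition in mind: with a double-zeta basis, partners that sit close use each other's basis functions, so the complex and the saddle point both come out a few kcal/mol too low relative to the separated molecules.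

Next we return the zero to the separated molecules and change the method that evaluates the energy. Side by side, keeping the structures of the saddle point and of the minima on both sides as B3LYP-D3(BJ)/def2-SVP gave them, the barrier in electronic energy above the separated molecules in the gas phase is 4.2 kcal/mol at B3LYP-D3(BJ)/def2-SVP, 9.0 kcal/mol at M06-2X/6-311+G(d,p), 11.7 kcal/mol at M06-2X/def2-TZVP, 11.6 kcal/mol at ωB97X-D/def2-TZVP and 9.3 kcal/mol at ωB97M-V/def2-TZVP. We write the shifts beneath these values. On the left of the board we note that set against B3LYP-D3(BJ)/def2-SVP, M06-2X/6-311+G(d,p)//B3LYP-D3(BJ)/def2-SVP raises the barrier, counted from the separated molecules, by 4.8 kcal/mol, both in electronic energy in the gas phase. Beside it we add that set against B3LYP-D3(BJ)/def2-SVP, M06-2X/def2-TZVP//B3LYP-D3(BJ)/def2-SVP raises the barrier, counted from the separated molecules, by 7.5 kcal/mol, both in electronic energy in the gas phase. The third line says that set against B3LYP-D3(BJ)/def2-SVP, ωB97X-D/def2-TZVP//B3LYP-D3(BJ)/def2-SVP raises the barrier, counted from the separated molecules, by 7.4 kcal/mol, both in electronic energy in the gas phase.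

Where does the step lead? The step shows a -26.8 kcal/mol reaction energy in electronic energy between the minima at the two ends of the path at B3LYP-D3(BJ)/def2-SVP in the gas phase. It also shows a -34.9 kcal/mol reaction energy in electronic energy between the minima at the two ends of the path at ωB97M-V/def2-TZVP//B3LYP-D3(BJ)/def2-SVP in the gas phase.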